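Notes to self, the step as drawn: `Cc1ccc([N:6]=[N+:3]=[N-:1])cc1.CO[C:4](C)=[CH2:8]>>CO[C@@:4]1(C)[N:6](c2ccc(C)cc2)[N:3]=[N:1][CH2:8]1`. Start with what sits on the reacting atoms. N6 is the azide nitrogen that carries the benzene ring, and that ring has a methyl group para to the azide. N3 is the middle nitrogen with the formal plus charge. N1 is the end nitrogen with the formal minus charge and no substituent. On the alkene, C4 carries a methoxy group and a methyl group, and C8 is a bare methylene end.

As drawn, from left to right, this step is a 1,3-dipolar cycloaddition of an azide to an alkene.

Reading the drawing: two bonds form, N6-C4 and N1-C8. C4-C8 drops to a single bond, and N6-N3 drops to a single bond as well. The new ring in the product has five members: C4, N6, N3, N1 and C8.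

The saddle point and the minima on both sides were optimised at B3LYP-D3(BJ)/def2-SVP, and every other level here is a single point on those geometries. Open questions: how high is the barrier of this step at each level, and how far does each number sit from the one at the geometry's own level?

For the energies, unless the sentence names something else, read every energy as electronic energy at B3LYP-D3(BJ)/def2-SVP in the gas phase and every barrier as measured from the separated molecules. The reference figure from the calculation is a barrier of 12.8 kcal/mol at B3LYP-D3(BJ)/def2-SVP in the gas phase, in electronic energy, above the separated molecules. A single point with the same basis set yields a barrier of 20.8 kcal/mol at B3LYP/def2-SVP//B3LYP-D3(BJ)/def2-SVP in the gas phase, in electronic energy, above the separated molecules. The third level has another functional and another basis set, and its single point comes to a barrier of 16.9 kcal/mol at PBE0-D3(BJ)/def2-TZVP//B3LYP-D3(BJ)/def2-SVP in the gas phase, in electronic energy, above the separated molecules.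

Now the reaction energies. The reference level has a -26.6 kcal/mol reaction energy at B3LYP-D3(BJ)/def2-SVP in the gas phase, in electronic energy, between the separate, relaxed molecules of the two sides. Next in the same order stands a -17.4 kcal/mol reaction energy at B3LYP/def2-SVP//B3LYP-D3(BJ)/def2-SVP in the gas phase, in electronic energy, between the separate, relaxed molecules of the two sides. The third level yields a -28.3 kcal/mol reaction energy at PBE0-D3(BJ)/def2-TZVP//B3LYP-D3(BJ)/def2-SVP in the gas phase, in electronic energy, between the separate, relaxed molecules of the two sides.

Back to the barrier, and to the distance of each single point from the reference. With B3LYP-D3(BJ)/def2-SVP as the reference, B3LYP/def2-SVP//B3LYP-D3(BJ)/def2-SVP gives a barrier, counted from the separated molecules, that is 8.0 kcal/mol higher, in electronic energy in the gas phase. For the third level, with B3LYP-D3(BJ)/def2-SVP as the reference, PBE0-D3(BJ)/def2-TZVP//B3LYP-D3(BJ)/def2-SVP gives a barrier, counted from the separated molecules, that is 4.1 kcal/mol higher, in electronic energy in the gas phase.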